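At the reactant end of the path, before any bond has started to change, the whole change can be read from the two drawn structures: `Clc1cccc(-c2ccc[c:3]([N+:9]#[C-:8])c2)c1>>Clc1cccc(-c2ccc[c:3]([C:8]#[N:9])c2)c1`. The step drawn here, read from left to right, is a rearrangement of an isocyanide to a nitrile.

The reactant, `[C-:8]#[N+:9][c:3]1cccc(-c2cccc(Cl)c2)c1`, is a biphenyl: two benzene rings of six carbon atoms each, joined by a single carbon-carbon bond. One ring carries a chlorine atom, and the other carries the isocyano group. In that group the ring carbon C3 is bonded to N9, and N9 is bonded to the terminal atom C8. The three atoms form a chain with nitrogen in the middle. N9 is drawn with a formal positive charge and C8 with a formal negative charge, and the molecule as a whole is neutral. C8 has N9 as its one bonded neighbour and bears no substituent.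

The product, `[N:9]#[C:8][c:3]1cccc(-c2cccc(Cl)c2)c1`, has the same biphenyl skeleton and the same chlorine atom, and the isocyano group has become a cyano group. C3 is now bonded to C8, C8 is bonded to N9, and N9 is the terminal atom. The formal charges are gone from the drawing. Reactant and product are isomers.

Setting the two structures side by side gives the bonds that change. C3-C8 forms and C3-N9 breaks, so one bond forms and one breaks, both at C3. The link between C8 and N9 is drawn as a triple bond at both ends of the path. No hydrogen atom changes its place, and the bonds of both rings stay as drawn.

The surroundings of the reacting atoms are also plain from the drawing. C3 sits between two ring carbons that each bear a hydrogen atom, and neither of these neighbours carries a substituent. The second ring is attached in the meta position relative to C3, with one ring carbon bearing hydrogen between the point of attachment and C3. The chlorine atom stands on that second ring, meta to the bond joining the rings.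

The question left open by the two structures is where the saddle point lies on the path between them.

Counted from the minimum at the reactant end of the path, the energies are electronic, at B3LYP-D3(BJ)/def2-SVP in the gas phase; how far a bond has come is measured by the share made of its change in Wiberg bond order from end to end of the path. 42.2 kcal/mol up to the saddle point, -19.2 kcal/mol from end to end of the path. The saddle point has C3-C8 at 1.64 Å (bond order 0.68) and C3-N9 at 1.78 Å (bond order 0.45). At the saddle point the two forming and breaking bonds have come 60% of their way on the mean; its class, 195 steps computed alike, has a median of 61%, with eight of ten from 53% to 62%: this step lies inside that span. Three classes computed alike, in the order of their median reaction energies, each with that median and with the median of how far the bonds have come at its saddle points: a 1,3-dipolar cycloaddition of a diazo compound to an alkyne, 233 steps: -44.0 kcal/mol, 27%; this step's class, 195 steps: -19.3 kcal/mol, 61%; a [1,5]-sigmatropic hydrogen shift, 508 steps: -3.4 kcal/mol, 49%. On a next step of this step's class allow for 8 points to either side of the class's median: eight of ten or more of its steps lie within that.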